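Look at today's step on the board: `C[C:2]1=[C:6](C2CCCC2)[O:3][C:8](=[O:5])[C:1]1=[O:9]>>C[C:2]([C:6](C1CCCC1)=[O:3])=[C:1]=[O:9].[C-:8]#[O+:5]`. As drawn, from left to right, this step is a loss of carbon monoxide from a furan-2,3-dione to an alpha-oxoketene. Which bonds have to break? Two of them, O3-C8 and C8-C1, and none forms. What do those two bonds share? They share C8, the ring carbon that carries O5 and stands between O3 and C1. The ring of the reactant has five atoms: C1, C2, C6, O3 and C8. With both bonds cut, C8 and O5 leave as carbon monoxide, drawn with a formal negative charge on C8 and a formal positive charge on O5, and C8-O5 becomes a triple bond. What happens at O3? It ends up bonded to C6 alone, and O3-C6 rises to a double bond, which gives a ketone whose carbon, C6, carries the cyclopentyl group. C2-C6 drops to a single bond. And at the other end? C1-C2 rises to a double bond, and C2, which carries the methyl group, becomes the outer carbon of the ketene, with C1 bearing O9.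

Barriers are heights above the reactant at its lowest located minimum; nothing was optimised in a solvent model: the gas-phase geometries are kept, and the energy in such a model is computed on them as they are; every barrier here is an electronic energy at B3LYP-D3(BJ)/def2-SVP. This step's barrier is 32.2 kcal/mol in the gas phase and 34.1 kcal/mol in a conductor-like polarizable continuum model of toluene: the change of medium shifts the barrier by +1.9 kcal/mol. In the class as counted, 368 steps, eight of ten shifts lie from +0.9 kcal/mol to +2.0 kcal/mol, around a median of +1.7 kcal/mol; this step, itself counted, lies within that span. With a further step of the class in view, add 1.7 kcal/mol to its barrier in the gas phase to estimate the one in the conductor-like model of toluene, the margin being 0.8 kcal/mol, the farthest that the span runs from its median; that margin is on the change of medium alone. Worked through for this step, 32.2 kcal/mol plus 1.7 kcal/mol equals 33.9 kcal/mol, and the calculation in the conductor-like model of toluene has 34.1 kcal/mol; the gap, 0.2 kcal/mol, lies inside the margin; had nothing been added, 1.9 kcal/mol would lie between the two.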